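The reactant `C[C:7]1=[C:6](N)[N:9](O)[NH:8][NH:3]1` is a ring of two carbons and three nitrogens. C7 carries a methyl group and is joined by a double bond to C6, which carries an amino group. N9, bonded to C6, bears a hydroxy group; N8 and N3 each bear one hydrogen, and N3 closes the ring back to C7. The product `C/[C:7]([C:6](=[NH2+])[N-:9]O)=[NH+:3]/[NH-:8]` is an open chain with the same atoms and the same substituents. Comparing the two drawings, N9-N8 breaks, and that is the only bond between heavy atoms that is cut. C6-C7 drops to a single bond in the same step. In the product as drawn, N9 keeps its hydroxy group and carries a formal negative charge, N8 ends the chain with a formal negative charge, and N3 and the former amino nitrogen each carry a formal positive charge; C7 is now drawn with a double bond to N3, and C6 with a double bond to the former amino nitrogen. No hydrogen changes its place. At the saddle point the reacting atoms form a ring of five atoms.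

The saddle point and the minima on both sides were optimised at B3LYP-D3(BJ)/def2-SVP; the other levels are single points on those geometries. How high is the climb to the point where the ring opens, and by how much does that number move when the level is changed? As for the convention, what follows is electronic energy at B3LYP-D3(BJ)/def2-SVP in the gas phase wherever nothing else is named, with each barrier counted from the minimum at the reactant end of the path.

The shifts come before the heights. The calculation gives the following for the change to the M06-2X level: in electronic energy in the gas phase, the change from B3LYP-D3(BJ)/def2-SVP to M06-2X/def2-TZVP//B3LYP-D3(BJ)/def2-SVP raises the barrier, counted from the minimum at the reactant end of the path, by 8.6 kcal/mol. For the other single-point level the calculation gives that in electronic energy in the gas phase, the change from B3LYP-D3(BJ)/def2-SVP to ωB97M-V/def2-TZVP//B3LYP-D3(BJ)/def2-SVP raises the barrier, counted from the minimum at the reactant end of the path, by 8.3 kcal/mol.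

Now the heights themselves, with the levels in the same order. According to the calculation, on the geometries optimised at B3LYP-D3(BJ)/def2-SVP, the saddle point's and those of the minima on both sides, the barrier in electronic energy above the minimum at the reactant end of the path in the gas phase comes to 18.0 kcal/mol at B3LYP-D3(BJ)/def2-SVP, 26.6 kcal/mol at M06-2X/def2-TZVP and 26.3 kcal/mol at ωB97M-V/def2-TZVP.

What does the opened chain come to against the ring? Going from ring to chain, the calculation gives a reaction energy in electronic energy between the minima at the two ends of the path at B3LYP-D3(BJ)/def2-SVP in the gas phase that comes to -14.5 kcal/mol. The first single-point level yields a reaction energy in electronic energy between the minima at the two ends of the path at M06-2X/def2-TZVP//B3LYP-D3(BJ)/def2-SVP in the gas phase that comes to -7.5 kcal/mol. The second single-point level yields a reaction energy in electronic energy between the minima at the two ends of the path at ωB97M-V/def2-TZVP//B3LYP-D3(BJ)/def2-SVP in the gas phase that comes to -5.7 kcal/mol.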